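`C=[C:8]([O:3][CH:1]=O)[O:6]N`

Look at C1-O6, C1-O3 and C8-O6, the bonds that have to be made and broken here: `C=[C:8]([O:3][CH:1]=O)[O:6]N>>C=[C:8]=[O:3].N[O:6][CH:1]=O`. A carbon-oxygen bond forms, two carbon-oxygen bonds break and a carbon-oxygen single bond becomes a double bond: this step and the other members of its class, steps that start from one molecule, taken from two public data sets and computed anew, share this pattern of bonds. The class takes in which changing bonds share an atom and leaves out all else in a structure; in size the members go up to 10 non-hydrogen atoms.

What is the reactant? You are looking at an alkene whose methylene end is double-bonded to C8. C8 carries two oxygens, O3 and O6. O3 links C8 to C1, a formyl carbon with one hydrogen and a doubly bonded oxygen of its own, which makes this side a formate ester. O6 links C8 to an amino group through a single bond from oxygen to nitrogen. What happens to the formyl group? It changes its oxygen partner: C1-O3 breaks and C1-O6 forms. C8-O6 breaks in the same step, and C8-O3 rises to a double bond. At the saddle point the reacting atoms C1, O3, C8 and O6 form a ring of four atoms. And what comes out? Two molecules: ketene, in which C8 now bears double bonds to the methylene carbon and to O3, and a second product, in which O6 now joins the formyl carbon C1 to the amino group.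

The two barriers told here count from the minimum at the reactant end of the path; in this class one molecule passes through the saddle point; all at B3LYP-D3(BJ)/def2-SVP in the gas phase, the geometries and harmonic frequencies too. No vibration is ever at rest; what all of them keep at absolute zero is the zero-point energy, and its change enters the barrier. -1.9 kcal/mol: that is the correction of this step, whose barrier is 41.8 kcal/mol in electronic energy and 39.9 kcal/mol with zero-point energy. 110 of this class's steps give a median correction of -2.7 kcal/mol; their middle four fifths span -3.4 kcal/mol to -1.6 kcal/mol; the step told here lies inside that range. The rule to carry over: electronic barrier less 2.7 kcal/mol gives the barrier with zero-point energy, within 1.1 kcal/mol for at least four in five counted steps. 41.8 kcal/mol less 2.7 kcal/mol leaves 39.1 kcal/mol; computed: 39.9 kcal/mol; the gap, 0.8 kcal/mol, lies inside the margin.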